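Start with the groups around the reacting atoms in `C[C:5](N)=[O:4].C[C:2](=O)[CH:3](C)C>>C[C:5](N)([O:4][C:2](C)=O)[CH:3](C)C`. The steps of one class all share one pattern of changing bonds between the same elements; in this step a carbon-carbon bond forms, a carbon-oxygen bond forms, a carbon-carbon bond breaks and a carbon-oxygen double bond becomes a single bond; the members are steps that start from two molecules, taken from a public data set and computed anew. The class takes in which changing bonds share an atom and leaves out all else in a structure; in size the members go up to 10 non-hydrogen atoms.

The first molecule is acetamide, `C[C:5](N)=[O:4]`. Its carbonyl carbon C5 carries a methyl group and an amino group, and its carbonyl oxygen is O4. The partner is a methyl ketone, `C[C:2](=O)[CH:3](C)C`. Its carbonyl carbon C2 carries a methyl group and is joined to C3, the branching carbon of an isopropyl group, with two methyl groups and one hydrogen on it. Each reactant thus brings one carbonyl group to the step, and neither molecule has a formal charge or a ring.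

The bond between the ketone carbon and the isopropyl group is the one that goes: C3-C2 breaks. The isopropyl carbon ends up on the amide carbon, where C3-C5 forms. The amide oxygen binds the ketone carbon, as C2-O4 forms, and C5-O4 drops to a single bond. At the saddle point the reacting atoms C2, C3, C5 and O4 form a ring of four atoms.

The product is `C[C:2](=O)[O:4][C:5](C)(N)[CH:3](C)C`. Its new bonds are C3-C5 and C2-O4. C5 now bears the methyl group, the amino group, the isopropyl group and O4, with four single bonds. O4 links C5 to C2, and C2 is now the carbonyl carbon of an acetate ester.

Geometries from B3LYP-D3(BJ)/def2-SVP; on them electronic energies in the gas phase, barriers from the separated molecules. The barrier of this step: 70.7 kcal/mol at M06-2X/def2-TZVP; 71.9 kcal/mol at ωB97M-V/def2-TZVP; the move, +1.2 kcal/mol. Over 73 steps of the class, computed alike, that change has a median of +0.9 kcal/mol; its middle eight tenths run from -0.5 kcal/mol to +1.5 kcal/mol: this step lies inside that span. The class's median move, +0.9 kcal/mol, is smaller than the allowance, so it is the allowance that counts; what carries over to a next step computed alike is the barrier at M06-2X/def2-TZVP plus the class's median, with an allowance of 1.4 kcal/mol, as an estimate of the barrier at ωB97M-V/def2-TZVP: eight of ten or more of the counted steps lay inside. This step's own barriers, 70.7 kcal/mol at M06-2X/def2-TZVP and 71.9 kcal/mol at ωB97M-V/def2-TZVP, differ by 1.2 kcal/mol; the sum with the median, 71.6 kcal/mol, is 0.3 kcal/mol off, within the allowance. This step belongs to the 73 steps counted.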